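`CC[N:7]=[N+:8]=[N-:5].COC(=O)[C:4]#[C:3]C(F)(F)F`

N7-C3 and N5-C4 are the two bonds to be made, and both can be read from the drawn step `CC[N:7]=[N+:8]=[N-:5].COC(=O)[C:4]#[C:3]C(F)(F)F>>CC[n:7]1[n:8][n:5][c:4](C(=O)OC)[c:3]1C(F)(F)F`. The step drawn here, read from left to right, is a 1,3-dipolar cycloaddition of an azide to an alkyne. The left side holds two separate molecules. One is ethyl azide, a chain of three nitrogen atoms: N7 carries the ethyl group, the central N8 has a formal positive charge, and the terminal N5 has a formal negative charge, with N7-N8 and N8-N5 both drawn as double bonds. The other is an alkyne with the triple bond C3-C4; a trifluoromethyl group sits on C3, and a methyl ester group sits on C4, joined through its carbonyl carbon. The right side holds one neutral molecule, a triazole, whose five-membered ring runs through N7, N8, N5, C4 and C3. Its ring bonds are drawn alike, each without an assigned single or double character. The right side carries no formal charge on N8 or N5. The new bond N7-C3 joins the nitrogen bearing the ethyl group to the carbon bearing the trifluoromethyl group. The new bond N5-C4 joins the terminal nitrogen of the azide to the carbon bearing the ester. N8 ends with two ring neighbours, N7 and N5.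

The two levels differ in how the energy is computed, not in the structures: the geometries are those of B3LYP-D3(BJ)/def2-SVP; all energies are electronic energies in the gas phase; reaction energies are differences between the separate, relaxed molecules of the two sides. This step's reaction energy reads -78.3 kcal/mol at M06-2X/def2-TZVP and -81.3 kcal/mol at ωB97M-V/def2-TZVP; that is a shift of -3.0 kcal/mol. Within the class, over 427 counted steps, the median shift is -3.5 kcal/mol and eight of ten fall between -4.5 kcal/mol and -3.1 kcal/mol; this step, one of those counted, lies over that span. For a further step of this class, the estimate of the reaction energy at ωB97M-V/def2-TZVP is the value at M06-2X/def2-TZVP less 3.5 kcal/mol, allowing 1.0 kcal/mol, as far as that span reaches from the median; such a margin covers the move from one level to the other and says nothing of the error left at the second. Applied to this step, the rule turns -78.3 kcal/mol into -81.8 kcal/mol (less 3.5 kcal/mol); the calculation at ωB97M-V/def2-TZVP has -81.3 kcal/mol; the two values lie 0.5 kcal/mol apart, inside the margin; a step beyond the span's end nearer the median can still lie inside the margin, which is the span's longer side.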